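Start at the reactant end of the path, where every bond still stands as drawn on the left of `CC(C)(C)C[CH:4]=[O+:9][BH3-:7]>>CC(C)(C)C[CH2:4][O:9][BH2:7]`. Read the left side along the chain: a tert-butyl group, a methylene group, then C4, O9 and B7. C4 carries one hydrogen and is joined to O9 by a double bond. O9 bears a formal plus charge, B7 a formal minus charge. B7 has four neighbours, O9 and three hydrogens, and one of these hydrogens is H7. On the right side the chain is the same, but the former H7 stands on C4, which now carries two hydrogens, and B7 has three neighbours, O9 and two hydrogens. Neither O9 nor B7 bears a formal charge there. As drawn, H7-C4 forms, B7-H7 breaks, and C4-O9 drops to a single bond. B7 and C4 are both bonded to O9, so H7 passes between two neighbours of O9. No bond of the tert-butyl group or of the methylene group is drawn as changing.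

The step drawn here, read from left to right, is a hydride shift from boron to carbon in the Lewis adduct of a borane and a carbonyl compound.

By bond order is meant the Wiberg bond order in the IAO basis. The place of the transition state comes up now. Where on the path does it lie? The transition state comes at 5% of the stretch of the path in which the bonds change. And how far have the bond changes come at that place? Judged by how far the bond changes have come at the transition state, 7% on average (under 40% early, over 60% late), the transition state is early; the per cent of the stretch says where it lies on the way, which is another measure.

The path has a single stage. The energies come in here, and what follows is electronic energy at B3LYP-D3(BJ)/def2-SVP in the gas phase wherever nothing else is named, with each barrier counted from the minimum at the reactant end of the path. How high is the barrier that H7 has to pass on its way from B7 to C4? The calculation finds a barrier of 16.3 kcal/mol in electronic energy above the minimum at the reactant end of the path at B3LYP-D3(BJ)/def2-SVP in the gas phase. Beside it stands a barrier of 14.4 kcal/mol in electronic energy above the minimum at the reactant end of the path at ωB97M-V/def2-TZVP//B3LYP-D3(BJ)/def2-SVP in the gas phase.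

Turn now to the two bonds at H7. Where does H7 stand between B7 and C4 at the opening of the stretch? 1% into the stretch of the path in which the bonds change, the electronic energy at B3LYP-D3(BJ)/def2-SVP in the gas phase stands at 16.3 kcal/mol above the minimum at the reactant end of the path; H7-C4 is 2.11 Å long (bond order 0.06), B7-H7 is 1.24 Å long (0.88).

Now look at H7-C4 and B7-H7 once again. What do the lengths and bond orders of these two bonds show at a second point? 26% into that stretch the energy stands at 14.0 kcal/mol; H7-C4 is 1.74 Å long (bond order 0.22), B7-H7 is 1.30 Å long (0.67).

The point at 26% of that stretch is not the path's end: its energy stands 50.0 kcal/mol above the minimum at the product end of the path. The step has a reaction energy in electronic energy between the minima at the two ends of the path at B3LYP-D3(BJ)/def2-SVP in the gas phase that comes to -36.0 kcal/mol.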